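Which bonds can form when this diazo compound meets this alkene, and how high is the barrier on each route?

Start with the drawing. In `CC(=O)[CH:5]=[N+:2]=[N-:8]` the carbon C5 carries one hydrogen and the acetyl group, and it is joined to N2, which is joined to the end nitrogen N8. In `CCC[C:4](C)=[CH2:7]` the double bond runs between C7, a methylene end, and C4, which carries a methyl group and a propyl group. Each molecule offers two reacting ends, so there are two ways to join them.

Path 2 is drawn as `CC(=O)[CH:5]=[N+:2]=[N-:8].CCC[C:4](C)=[CH2:7]>>CCC[C@@:4]1(C)[N:8]=[N:2][C@H:5](C(C)=O)[CH2:7]1`. Here C5-C7 forms and N8-C4 forms, closing a five-membered ring of C5, C7, C4, N8 and N2. Path 1 makes the same two bonds. Path 1 ends in `CCC[C@@:4]1(C)[CH2:7][C@@H:5](C(C)=O)[N:2]=[N:8]1` and path 2 in `CCC[C@:4]1(C)[CH2:7][C@@H:5](C(C)=O)[N:2]=[N:8]1`, and these two differ as drawn in the configuration at C4. Path 3 and path 4 join the ends the other way round: C5-C4 forms and N8-C7 forms. They end in `CCC[C@:4]1(C)[CH2:7][N:8]=[N:2][C@H:5]1C(C)=O` and `CCC[C@@:4]1(C)[CH2:7][N:8]=[N:2][C@H:5]1C(C)=O`, again with the drawn difference at C4. On every path C5-N2 drops to a single bond, and C7-C4 drops to a single bond.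

The forecaster reasoned that the acetyl group would make the diazo compound electron-poor. The forecaster expected the empty orbital of the diazo compound to sit mainly on C5 and the filled orbital of the alkene to sit mainly on C7. It reasoned that these two ends should therefore bond. It thought that path 3 and path 4 would bring the acetyl-bearing C5 up against the methyl and propyl groups on C4. The forecaster expected that path 1 and path 2 would lie clearly below path 3 and path 4. The forecaster expected negligible differences inside each pair, and it guessed path 1 before path 2 and path 3 before path 4 arbitrarily.

The setting, unless another is named: electronic energy, ωB97M-V/def2-TZVP//B3LYP-D3(BJ)/def2-SVP, the gas phase, with a barrier measured from the separated molecules. The blind forecast that the barriers would rise in the order path 1, path 2, path 3 and path 4 holds as far as the calculation tells them apart: in rising order of the barrier in electronic energy above the separated molecules at ωB97M-V/def2-TZVP//B3LYP-D3(BJ)/def2-SVP in the gas phase: path 1, 19.8 kcal/mol, and path 2, 19.9 kcal/mol, about the same; path 3, 21.7 kcal/mol, and path 4, 21.8 kcal/mol, about the same.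

Now to the transition states. The bond orders are of Wiberg's kind, in the IAO basis and the charges are IAO charges, at B3LYP-D3(BJ)/def2-SVP. On all four paths the reacting atoms form a ring of five atoms, and the acetyl carbonyl group is s-trans to the reacting C5-N2 double bond. The transition state is early in all four paths.

Take path 1, where the two forming bonds have made 35% of their change in bond order on average at the transition state of path 1. At the transition state of path 1, C5-C7 and N8-C4 are about equally far along, with a synchronicity of 0.95 at the transition state of path 1. Turning to path 2, the two forming bonds have made 35% of their change in bond order on average at the transition state of path 2. C5-C7 and N8-C4 are about equally far along at the transition state of path 2, with a synchronicity of 0.96 at the transition state of path 2. For the other way of joining the ends, on path 3, the two forming bonds have made 38% of their change in bond order on average at the transition state of path 3. At the transition state of path 3, N8-C7 and C5-C4 are about equally far along, with a synchronicity of 0.95 at the transition state of path 3. Path 4 completes the set: the two forming bonds have made 38% of their change in bond order on average at the transition state of path 4. At the transition state of path 4, N8-C7 and C5-C4 are about equally far along, with a synchronicity of 0.96 at the transition state of path 4.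

What about the charges on the carbon ends? Path 1 shows a charge of -0.16 e on C5 at the transition state of path 1, a charge of -0.30 e on C7 and a charge of 0.02 e on C4. Path 3 shows a charge of -0.18 e on C5 at the transition state of path 3, a charge of -0.30 e on C7 and a charge of 0.03 e on C4.

Back to the barriers. The barrier in electronic energy above the separated molecules at ωB97M-V/def2-TZVP//B3LYP-D3(BJ)/def2-SVP in the gas phase of path 1 and that of path 2 lie 0.1 kcal/mol apart, which counts as about the same. Path 1 and path 2 lie too close to name a winner. Across the two ways of joining, the barrier in electronic energy above the separated molecules at ωB97M-V/def2-TZVP//B3LYP-D3(BJ)/def2-SVP in the gas phase of path 1 lies 1.9 kcal/mol below that of path 3. For path 4, the barrier in electronic energy above the separated molecules at ωB97M-V/def2-TZVP//B3LYP-D3(BJ)/def2-SVP in the gas phase of path 1 lies 2.0 kcal/mol below that of path 4. The series as a whole spans a range of 2.0 kcal/mol between the lowest and the highest value of the barrier in electronic energy above the separated molecules at ωB97M-V/def2-TZVP//B3LYP-D3(BJ)/def2-SVP in the gas phase in the series.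

The products come next. In rising order of the reaction energy in electronic energy between the separate, relaxed molecules of the two sides at ωB97M-V/def2-TZVP//B3LYP-D3(BJ)/def2-SVP in the gas phase: path 1, -34.9 kcal/mol, and path 2, -34.5 kcal/mol, about the same; path 4, -30.7 kcal/mol, and path 3, -30.2 kcal/mol, about the same.

Does the reaction energy go along with the barrier here?

Among the four paths, in every pair that differs in both, the lower barrier in electronic energy above the separated molecules at ωB97M-V/def2-TZVP//B3LYP-D3(BJ)/def2-SVP in the gas phase goes with the lower reaction energy between the separate, relaxed molecules of the two sides.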